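What does it take for this ring to give up its sulfur, in `C[C:1]1=[CH:6][C@@H:8](C)[S:4](=O)(=O)[CH2:5]1>>C[C:1](/[CH:6]=[CH:8]/C)=[CH2:5].O=[S:4]=O`?

Start with the bonds at S4: C8-S4 breaks and C5-S4 breaks. Those are the two bonds lost, and no bond forms between atoms that were apart. The other three changes lie among the carbons: C8-C6 rises to a double bond, C1-C5 rises to a double bond, and C6-C1 drops to a single bond. All five belong to the same step.

Now read the starting structure `C[C:1]1=[CH:6][C@@H:8](C)[S:4](=O)(=O)[CH2:5]1` around its ring. Five atoms make it up: S4, C5, C1, C6 and C8, with C8 closing back onto S4. The ring's one double bond joins C1 and C6. C1 bears a methyl group, C5 is a methylene carbon, C8 bears a methyl group and a hydrogen and is a stereocentre, and S4 bears two oxygen atoms.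

Take away the sulfur and the four carbons form an open chain: C5, C1, C6, C8. The two ends of that chain are the carbons that held S4. Each end gives up its bond to sulfur and takes a second bond to its neighbour in the chain, and the double bond between the two inner carbons becomes a single bond. The result is the diene `[CH2:5]=[C:1](C)/[CH:6]=[CH:8]/C`, with its two double bonds at the ends of the chain. C5 keeps its two hydrogens, C6 and C8 keep one each, and both methyl groups stay where they were. C8 is no stereocentre in the diene, and the product as drawn is trans across its C6-C8 double bond. S4 leaves with its two oxygen atoms as sulfur dioxide, `O=S=O`, and neither side of the reaction carries a formal charge.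

How high is the pass between these structures?

Energies are electronic, at B3LYP-D3(BJ)/def2-SVP; the barrier is counted from the minimum at the reactant end of the path; each number in a solvent rests on single points at the gas-phase geometries and is set against the gas phase; 0.5 kcal/mol or less counts as about the same. The calculation gives a barrier of 19.8 kcal/mol in the gas phase for this step. The conductor-like model raises the barrier by 0.3 kcal/mol in acetonitrile and raises it by 0.2 kcal/mol in toluene: both count as about the same as in the gas phase. SMD raises the barrier by 0.3 kcal/mol in acetonitrile and raises it by 0.1 kcal/mol in toluene: both count as about the same as in the gas phase. The conductor-like model and SMD lie within 0.5 kcal/mol of each other in the barrier, for each solvent. By charge is meant the IAO charge. The labelled atoms are the five ring atoms as drawn: S4 loses its bonds to C5 and C8, C8-C6 and C1-C5 rise to double bonds, and C6-C1 drops to a single bond. Signs aside, the labelled atoms bear 0.59 e less charge at the transition state than at the reactant end of the path. Take 100 steps computed alike whose labelled atoms bear over 0.10 e less charge, signs aside, at the transition state: acetonitrile in the conductor-like model lowers the barrier in 31 of them, leaves it about the same in 36 and raises it in 33; this step is among the 36 with about the same barrier; in SMD acetonitrile leaves this step's barrier about the same. With the geometries unchanged, a better level, ωB97M-V/def2-TZVP, gives this step a gas-phase barrier of 33.1 kcal/mol.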